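What path carries the step `FC(F)(F)[C:7](=[NH:2])[O:5][CH2:3]/[CH:6]=[CH:4]/Br>>FC(F)(F)[C:7]([NH:2][C@H:4](Br)[CH:6]=[CH2:3])=[O:5]` from its reactant end to its product end, how high is its barrier, and in what order do its bonds change?

In the reactant, C7 carries the trifluoromethyl group, a double bond to N2 and a single bond to O5. N2 carries one hydrogen. O5 is joined to the methylene carbon C3, and C3 is joined to C6. C6 has a double bond to C4, and C4 bears the bromine. In the product, C7 still carries the trifluoromethyl group and is a carbonyl carbon with O5 as its oxygen. N2 is bonded to C7 and to C4, C4 bears the bromine and is bonded to C6, and C6 has a double bond to the methylene end C3. So N2-C4 forms and O5-C3 breaks. C7-O5 rises to a double bond and C3-C6 rises to a double bond. N2-C7 drops to a single bond and C6-C4 drops to a single bond.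

As drawn, from left to right, this step is a [3,3]-sigmatropic rearrangement of an allylic imidate to an amide (the Overman type). The reacting atoms form a ring of six atoms at the transition state, a chair.

The forecaster guessed a value for the barrier from the structures alone. It expected O5-C3 to change before N2-C4 because it pictured O5-C3 as polar and weak. The forecaster reasoned that N2-C4 would form only as the alkene repolarized. It expected a central transition state. It expected the path to run in one stage through a single transition state.

For the energies, unless the sentence names something else, read every energy as electronic energy at B3LYP-D3(BJ)/def2-SVP in the gas phase and every barrier as measured from the minimum at the reactant end of the path. For the bonds, the charges are IAO charges and the bond orders are of Wiberg's kind, in the IAO basis. For N2-C4 and O5-C3, the point at 26% of the stretch of the path in which the bonds change has an electronic energy at B3LYP-D3(BJ)/def2-SVP in the gas phase of 31.7 kcal/mol above the minimum at the reactant end of the path, with 2.33 Å for N2-C4 (bond order 0.16), 1.86 Å for O5-C3 (0.53).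

Where does the transition state lie? The transition state is reached at 41% of the stretch of the path in which the bonds change. On the place of this saddle point, the blind forecast that the transition state would be central holds: the two forming and breaking bonds have made 46% of their change in bond order at the transition state, on average: by that measure (under 40% early, over 60% late) it is central; where it lies on the way, in per cent of the stretch, is another measure.

How high is it? The calculation gives a barrier that comes to 39.1 kcal/mol in electronic energy above the minimum at the reactant end of the path at ωB97M-V/def2-TZVP//B3LYP-D3(BJ)/def2-SVP in the gas phase; beside it stands a barrier that comes to 34.2 kcal/mol in electronic energy above the minimum at the reactant end of the path at B3LYP-D3(BJ)/def2-SVP in the gas phase. The blind forecast of 31.0 kcal/mol for the barrier in electronic energy above the minimum at the reactant end of the path at B3LYP-D3(BJ)/def2-SVP in the gas phase turned out 3.2 kcal/mol too low.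

Do the bonds change together or one after the other? O5-C3 is half changed at 32% of the stretch of the path in which the bonds change, and N2-C4 is half changed at 56% of that stretch. O5-C3 is further along than N2-C4 at the transition state. As to the sequence, the blind forecast that O5-C3 would change before N2-C4 along the path holds: along the path O5-C3 changes before N2-C4. The forecast that the path would run in one stage holds: along the path the bonds change in one stage.

Back to N2-C4 and O5-C3: the point at 77% of the stretch of the path in which the bonds change has an electronic energy at B3LYP-D3(BJ)/def2-SVP in the gas phase of 18.0 kcal/mol above the minimum at the reactant end of the path, with 1.72 Å for N2-C4 (bond order 0.79), 2.34 Å for O5-C3 (0.06). At 77% of that stretch the path is not yet at its end: the energy there lies 35.9 kcal/mol above the minimum at the product end of the path. The calculation finds a -17.9 kcal/mol reaction energy in electronic energy between the minima at the two ends of the path at B3LYP-D3(BJ)/def2-SVP in the gas phase.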